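I start with what is drawn. The step is `COc1cccc([C:1]#[N+:5][O-:3])c1.C[C:2]#[CH:9]>>COc1cccc(-[c:1]2[n:5][o:3][c:2](C)[cH:9]2)c1`. C1 carries a phenyl ring with a methoxy group meta to C1, and C1 is triple-bonded to N5. N5 holds the formal plus charge and O3 the formal minus charge. On the other partner, C2 carries a methyl group and C9 carries a hydrogen. C2 and C9 are triple-bonded. Two bonds must form: C1-C9 and O3-C2. The product ring holds five atoms: C1, N5, O3, C2 and C9.

The step drawn here, read from left to right, is a 1,3-dipolar cycloaddition of a nitrile oxide to an alkyne.

What should the climb look like? The forecaster reasoned that neither partner was strongly polarized toward the other. It reasoned that the barrier would come mostly from distorting the linear nitrile oxide and the linear alkyne. And the energy of the whole step? The forecaster expected a negative reaction energy because two pi bonds would be traded for two sigma bonds. It reasoned that the ring product would benefit from conjugation with the aryl ring. It assumed that the alkyne pi system was relatively weak.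

Now I commit to a convention. The level is ωB97M-V/def2-TZVP//B3LYP-D3(BJ)/def2-SVP in the gas phase, the energies are given in electronic energy and a barrier is counted from the separated molecules, unless something else is named. The calculation gives a 14.8 kcal/mol barrier in electronic energy above the separated molecules at ωB97M-V/def2-TZVP//B3LYP-D3(BJ)/def2-SVP in the gas phase. For that height, the blind forecast of 13.5 kcal/mol for the barrier in electronic energy above the separated molecules at ωB97M-V/def2-TZVP//B3LYP-D3(BJ)/def2-SVP in the gas phase was 1.3 kcal/mol too low, which counts as a hit.

I go on from the bare electronic energy, one kind at a time. With zero-point energy I get a 15.4 kcal/mol barrier in electronic energy with zero-point energy above the separated molecules at ωB97M-V/def2-TZVP//B3LYP-D3(BJ)/def2-SVP in the gas phase. Enthalpy is next, and I place a 15.0 kcal/mol barrier in enthalpy above the separated molecules at ωB97M-V/def2-TZVP//B3LYP-D3(BJ)/def2-SVP in the gas phase there. Then free energy enters. The harmonic treatment stands at a 26.4 kcal/mol barrier in free energy (harmonic, 1 atm) above the separated molecules at ωB97M-V/def2-TZVP//B3LYP-D3(BJ)/def2-SVP in the gas phase. Going from electronic energy to free energy (harmonic, 1 atm) at B3LYP-D3(BJ)/def2-SVP in the gas phase raises the barrier, counted from the separated molecules, by 11.6 kcal/mol. Now the low modes, where I write down a 27.0 kcal/mol barrier in free energy (low modes after Grimme, 1 atm) above the separated molecules at ωB97M-V/def2-TZVP//B3LYP-D3(BJ)/def2-SVP in the gas phase.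

The standard state remains. A standard state is the reference concentration at which every dissolved species is counted when a free energy is quoted. In harmonic form the molar reference brings a 24.5 kcal/mol barrier in free energy (harmonic, 1 M) above the separated molecules at ωB97M-V/def2-TZVP//B3LYP-D3(BJ)/def2-SVP in the gas phase. The low-mode treatment on that same reference comes to a 25.1 kcal/mol barrier in free energy (low modes after Grimme, 1 M) above the separated molecules at ωB97M-V/def2-TZVP//B3LYP-D3(BJ)/def2-SVP in the gas phase.

Where does the step lead? The path ends at a reaction energy of -81.7 kcal/mol in electronic energy between the minima at the two ends of the path at ωB97M-V/def2-TZVP//B3LYP-D3(BJ)/def2-SVP in the gas phase. I also write down a reaction energy of -76.4 kcal/mol in electronic energy between the minima at the two ends of the path at B3LYP-D3(BJ)/def2-SVP in the gas phase. The separated molecules show a reaction energy of -85.5 kcal/mol in electronic energy between the separate, relaxed molecules of the two sides at ωB97M-V/def2-TZVP//B3LYP-D3(BJ)/def2-SVP in the gas phase. The blind forecast of -62.0 kcal/mol for the reaction energy in electronic energy between the separate, relaxed molecules of the two sides at ωB97M-V/def2-TZVP//B3LYP-D3(BJ)/def2-SVP in the gas phase was 23.5 kcal/mol too high.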